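The forecaster could see the two drawn structures, the list of bonds that change, the level and the medium. No energy, no length and no bond order of the calculation was before it. The reactant is the open chain `N=[C:4]=[CH:3][N:9]=[C:7](N)N`, and the product is `[H]/N=[C:4]1/[CH:3]=[N:9][C:7]1(N)N`.

What do the drawings alone say? C4 is the central carbon of a cumulated unit that ends in an imine nitrogen. C3 links it to N9, and N9 is doubly bonded to C7, which bears two amino groups. In the product C7-C4 forms, so a ring of four atoms closes: C4, C3, N9 and C7. C3-C4 drops to a single bond, C3-N9 rises to a double bond, and C7-N9 drops to a single bond. The imine nitrogen on C4 stays outside the ring. No hydrogen changes its place.

How high did the forecaster think the climb would be? The forecaster reasoned that the cumulated unit would have to bend at C4 to take up the new bond, and that this bending should cost energy. It reasoned that the two amino groups on C7 would stabilise the open chain by delocalisation, and that part of this should go when C7 becomes saturated. The forecaster expected the small ring with its two imine units to be costly, so the product was expected to lie near or above the reactant. From these costs it guessed its barrier.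

Where on the path did it place the saddle point? The forecaster reasoned that a closure without an energetic gain should have a transition state that looks like the product. C7 was expected to be pyramidalising already and C4 to be bent. The forming carbon-carbon contact should then be short for a bond still in the making, and its guess for the distance was made from that.

Now to what the calculation gives for the geometry. The saddle point has C7-C4 at 2.20 Å at the transition state, and the closed ring has C7-C4 at 1.57 Å at the product end of the path. The reacting atoms form a ring of four atoms there, and along the path the bonds change in one stage.

How far have the bonds come at that point? A word on definitions: bond orders are Wiberg bond orders in the IAO basis and charges are IAO charges. The calculation gives a bond order of 0.36 for C7-C4 at the transition state, and C7-C4 has made 38% of its change in bond order. Around the ring it finds a bond order of 1.24 for C3-C4, a bond order of 1.61 for C3-N9 and a bond order of 1.15 for C7-N9.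

What happens to the charges on the two carbons that join? The calculation starts from C4 with a charge of 0.12 e at the reactant end of the path and C7 with a charge of 0.36 e. At the saddle point it gives C4 with a charge of -0.07 e at the transition state and C7 with a charge of 0.33 e.

The energies need their convention: the level is B3LYP-D3(BJ)/def2-SVP in the gas phase and the energies are given in electronic energy, unless something else is named; a barrier is counted from the minimum at the reactant end of the path. For the closure the calculation gives a reaction energy of 15.4 kcal/mol in electronic energy between the minima at the two ends of the path at B3LYP-D3(BJ)/def2-SVP in the gas phase. As for the climb, on this one geometry the barrier in electronic energy above the minimum at the reactant end of the path in the gas phase comes to 46.5 kcal/mol at M06-2X/def2-TZVP, 43.0 kcal/mol at ωB97M-V/def2-TZVP and 42.0 kcal/mol at B3LYP-D3(BJ)/def2-SVP.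

The verdicts come item by item. On the length of the new bond: the blind forecast of 2.05 Å for C7-C4 at the transition state came out 0.15 Å too short, which counts as a hit. On the place of the saddle point along the path: the blind forecast that the transition state would be late does not hold: the saddle point is early. On the height of the climb: the blind forecast of 30.0 kcal/mol for the barrier in electronic energy above the minimum at the reactant end of the path at B3LYP-D3(BJ)/def2-SVP in the gas phase came out 12.0 kcal/mol too low.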